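`[H]/N=[C:6](\[O:3]N)[O:4][CH2:2]C`

C2-O3 has to be made, and C2-O4 and C6-O3 have to be broken, in `[H]/N=[C:6](\[O:3]N)[O:4][CH2:2]C>>C[CH2:2][O:3]N.N=[C:6]=[O:4]`. The steps of its class are taken from two public data sets and computed anew: those in which the same pattern of bonds between the same elements forms, breaks and changes in order.

What is the reactant? Its centre is C6, a carbon with three neighbours: an imine nitrogen, drawn with a double bond and carrying one hydrogen, and the two oxygens O3 and O4. O3 carries an amino nitrogen, so C6 and that nitrogen are linked through O3. O4 carries an ethyl group, attached through its methylene carbon C2, whose other neighbour is a methyl carbon. The molecule is neutral, and the drawing shows no formal charge on any atom.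

Which atom changes partners? C2 is bonded to O4 in the reactant and to O3 in the product. C2-O4 breaks and C2-O3 forms, so the ethyl group changes its oxygen, and the methyl carbon stays on C2. C6-O3 breaks in the same step, and this parts the reactant into two molecules.

What is new in the products? C2-O3 is the new bond: O3 now bears the ethyl group and the amino nitrogen, in ethoxyamine. C6-O4 rises to a double bond. C6 now bears two double bonds, one to the imine nitrogen and one to O4, in isocyanic acid, whose nitrogen keeps its hydrogen.

What shape do the reacting atoms take between the two ends of the path? C6 links O3 and O4 in the reactant, and C2 is the atom shared by the bond that forms and the bond that breaks at O4. At the saddle point C2, O3, C6 and O4 form a ring of four atoms.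

The geometries come from B3LYP-D3(BJ)/def2-SVP; the barriers, electronic energies in the gas phase, count from the minimum at the reactant end of the path. This step's barrier is 69.6 kcal/mol at M06-2X/def2-TZVP and 65.3 kcal/mol at ωB97M-V/def2-TZVP: it moves by -4.3 kcal/mol. Over 112 steps of the class, computed alike, that change has a median of -3.6 kcal/mol; its middle eight tenths run from -5.0 kcal/mol to -2.8 kcal/mol: this step lies inside that span. A next step of this class computed alike: its barrier at M06-2X/def2-TZVP plus the class's median, give or take 1.4 kcal/mol, is what to expect at ωB97M-V/def2-TZVP: it held in eight of ten or more of these steps. For this step the sum is 66.0 kcal/mol and the barrier at ωB97M-V/def2-TZVP 65.3 kcal/mol: 0.7 kcal/mol apart, within the allowance; with nothing added the two barriers lie 4.3 kcal/mol apart; this step is one of the 112 steps counted.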